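`CC(=O)/[CH:3]=[N+:9](/C)[O-:8].c1cc([C:7]#[CH:1])co1`

Five atoms make up the ring in which the bonds change: C3, N9 and O8 from one molecule, C7 and C1 from the other. The reaction as drawn is `CC(=O)/[CH:3]=[N+:9](/C)[O-:8].c1cc([C:7]#[CH:1])co1>>CC(=O)[C@H:3]1[N:9](C)[O:8][CH:1]=[C:7]1c1ccoc1`. The step drawn here, read from left to right, is a 1,3-dipolar cycloaddition of a nitrone to an alkyne.

Trust only what is drawn, and read it atom by atom. In the molecule that holds N9, C3 carries a hydrogen and an acetyl group and is double-bonded to N9. N9 bears a methyl group and a formal positive charge. O8 is single-bonded to N9 and bears the formal negative charge. The other molecule has a triple bond between C7 and C1. C1 carries a hydrogen, and C7 carries a furan ring, joined through one of that ring's carbons.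

What does the right-hand side demand? C3-C7 forms and O8-C1 forms, so a ring closes that runs through C3, N9, O8, C1 and C7. C3-N9 drops to a single bond. The triple bond between C7 and C1 is drawn as a double bond on the right. The formal charges on N9 and O8 are gone there. C3 keeps its acetyl group, N9 its methyl group and C7 its furan ring.

A drawing gives no heights and no distances along the way, and any number needs its terms made plain. Energies are given in electronic energy at B3LYP-D3(BJ)/def2-SVP in the gas phase and a barrier is counted from the complex of the two partners, unless something else is named. The bond orders are of Wiberg's kind, in the IAO basis. The path has a single stage.

What separates C3 from C7, and O8 from C1, near the start of the stretch in which the bonds change? The point at 2% of the stretch of the path in which the bonds change has an electronic energy at B3LYP-D3(BJ)/def2-SVP in the gas phase of 8.4 kcal/mol above the complex of the two partners, with 2.73 Å for C3-C7 (bond order 0.05), 2.44 Å for O8-C1 (0.07).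

Now the summit, which a sceptic wants located and not assumed. Where does the transition state lie? The transition state lies at 42% of the stretch of the path in which the bonds change. What stands between C3 and C7 there, and between O8 and C1? The point at 42% of the stretch of the path in which the bonds change has an electronic energy at B3LYP-D3(BJ)/def2-SVP in the gas phase of 17.4 kcal/mol above the complex of the two partners, with 2.28 Å for C3-C7 (bond order 0.30), 2.01 Å for O8-C1 (0.37). Is that early or late, and by what measure? Early or late is judged here by the bond orders: on average the two forming bonds have come 32% of their way at the transition state (early under 40%, late over 60%), which makes it early; the place on the way, in per cent of the stretch, is a second measure.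

How high is the barrier, then? The calculation gives a 17.4 kcal/mol barrier above the complex of the two partners, in electronic energy at B3LYP-D3(BJ)/def2-SVP in the gas phase. A check on that figure comes as a 19.6 kcal/mol barrier above the complex of the two partners, in electronic energy at ωB97M-V/def2-TZVP//B3LYP-D3(BJ)/def2-SVP in the gas phase.

What do C3-C7 and O8-C1 measure on the far side of the summit? The point at 74% of the stretch of the path in which the bonds change has an electronic energy at B3LYP-D3(BJ)/def2-SVP in the gas phase of 0.5 kcal/mol below the complex of the two partners, with 1.92 Å for C3-C7 (bond order 0.71), 1.66 Å for O8-C1 (0.80). From the point at 74% of that stretch the energy has 38.6 kcal/mol yet to fall to the minimum at the product end of the path. The step has a reaction energy of -39.1 kcal/mol between the minima at the two ends of the path, in electronic energy at B3LYP-D3(BJ)/def2-SVP in the gas phase.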